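`C/[N:7]=[N+:8](\C)[N-:1]C(=O)C(F)(F)F.C=CC[CH:9]=[CH2:6]>>C=CC[C@H:9]1[N:1](C(=O)C(F)(F)F)[N:8](C)[N:7](C)[CH2:6]1`

`C/[N:7]=[N+:8](\C)[N-:1]C(=O)C(F)(F)F.C[CH:9]=[CH2:6]>>C[N:7]1[N:8](C)[N:1](C(=O)C(F)(F)F)[C@@H:9](C)[CH2:6]1`

The pair shown is made of two reactions of a single class: from left to right as drawn, a 1,3-dipolar cycloaddition of an azimine to an alkene each time.

The single change between the two structures is the group on C9: an allyl group in the allyl member, a methyl group in the methyl member. The left-hand side of each reaction holds two separate molecules. One is the azimine, the same in both members: a chain of three nitrogens, N7, N8 and N1, with a methyl group on N7, a methyl group on N8 and a trifluoroacetyl group on N1. It bears a formal positive charge on N8 and a formal negative charge on N1. The other is the alkene, whose double bond joins the methylene end C6 to C9. The right-hand side of each reaction holds one molecule with a ring of five atoms, running C9, N1, N8, N7, C6 and back to C9, and it bears no formal charges. The right-hand side has two bonds that the left-hand side lacks: N7-C6 and N1-C9. Two double bonds of the left-hand side are gone: N7-N8 drops to a single bond, and C6-C9 drops to a single bond. The varied group stands directly on C9, an atom whose bonds change, on both sides: on an alkene carbon on the left, and on a ring carbon bonded to N1 and C6 on the right.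

Only the kind of energy changes; level and medium stay B3LYP-D3(BJ)/def2-SVP and the gas phase; reaction energies are ranked with their signs, the more negative being the lower, and not ranked at 1.0 kcal/mol or less apart; neither kind of energy has structures of its own: structures and harmonic frequencies are those of B3LYP-D3(BJ)/def2-SVP; one definition serves both members: right-hand side less left-hand side, taken between the separate, relaxed molecules of the two sides; each free energy is that of ideal gases at 1 atm and 298.15 K; two molecules end as one in both reactions: translation and rotation are given up for vibration, a loss of entropy that the free energy counts and the electronic energy does not.

Taken in electronic energy, the reaction energy is -44.1 kcal/mol in the allyl member's case and -49.9 kcal/mol in the methyl member's; the two differ by 5.8 kcal/mol, with the methyl member the lower.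

In free energy the reaction energy of the allyl member is -24.8 kcal/mol and that of the methyl member -30.0 kcal/mol; the methyl member's reaction energy is the lower of the two, by 5.2 kcal/mol.

The difference, the methyl member's reaction energy less the allyl member's, is what a formal exchange would cost or give: the methyl member's reaction forwards together with the allyl member's backwards.

As the kind of energy changes, the allyl member's reaction energy shifts by +19.3 kcal/mol, the methyl member's by +19.9 kcal/mol: the difference goes from -5.8 kcal/mol to -5.2 kcal/mol, a change of 0.6 kcal/mol.

In this class, where 289 pairs of 214 reactions are counted, a reaction energy shifts by 19.2 kcal/mol in the median, a difference by 0.6 kcal/mol (sizes only); eight in ten differences change by 1.0 kcal/mol at most; a lower member is named in electronic energy in 224 pairs; in free energy that member stays lower in 208, gives way in none, and the call is too close in 16; this pair is part of that count.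

Looking ahead to the next pair of this class, no correction is applied: the difference in electronic energy is taken over in free energy, and eight times out of ten that misses by 1.0 kcal/mol or less; the lower member stays the lower in 208 of 224 pairs that can be ranked; the 0.6 kcal/mol of a difference compares with 19.2 kcal/mol for a reaction energy on its own: at least double; agreement between the two settings is counted; the accuracy of the harmonic treatment is a separate matter.

Carried over unchanged, this pair's difference would be off by 0.6 kcal/mol, within the 1.0 kcal/mol allowed; and the methyl member keeps the lower reaction energy from electronic energy to free energy.

How often such an estimate holds was counted on some computed cases of the class; for further cases it may hold less often.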